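All that sits at the reacting atoms can be read from the drawing: `N[C:5](N(O)O[CH2:8][OH:4])=[O:9]>>N[CH:5](N(O)O[CH:8]=[O:4])[OH:9]`. A class here gathers steps in which the same bonds change; in this step a carbon-hydrogen bond forms, a hydrogen-oxygen bond forms, a carbon-hydrogen bond breaks, a hydrogen-oxygen bond breaks, a carbon-oxygen single bond becomes a double bond and a carbon-oxygen double bond becomes a single bond; its fellow members are steps that start from one molecule, from two public data sets, recomputed here. For the class it counts which bonds change and which of them share an atom, nothing else in the molecule; no member has more than 10 non-hydrogen atoms.

The starting molecule has two carbons at the centre of this change. C5 is a carbonyl carbon: it holds O9 as its double-bonded oxygen, and it also carries an amino group and a second nitrogen. That second nitrogen bears a hydroxy group and an oxygen link. The link runs to C8, a saturated carbon with two hydrogens, one of them H8, and a hydroxy group made up of O4 and H4. C5 and C8 are joined through one nitrogen and one oxygen. The two hydrogens H8 and H4 each pass to a new atom in this step. H8 passes from C8 to C5: C8-H8 breaks and C5-H8 forms. H4 passes from O4 to O9: O4-H4 breaks and O9-H4 forms. C8-O4 rises to a double bond, and C5-O9 drops to a single bond. At the saddle point the reacting atoms form a ring of six atoms. The product has a hydrogen and a hydroxy group on C5, and a formyl group in place of the hydroxymethyl end at C8.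

One level throughout, B3LYP-D3(BJ)/def2-SVP, gas phase, geometries and harmonic frequencies included; in this class one molecule passes through the saddle point; each barrier is taken from the minimum at the reactant end of the path. To the electronic barrier is added the change in zero-point energy, the energy that a molecule's vibrations keep even at absolute zero. This step's barrier goes from 47.2 kcal/mol in electronic energy to 41.8 kcal/mol with zero-point energy: by -5.4 kcal/mol. Among 76 steps of this class the correction runs from -5.1 kcal/mol to -3.3 kcal/mol in four cases of five, with -4.2 kcal/mol as its median; the step told here lies under that range. Taking 4.2 kcal/mol off the electronic barrier of each of these steps gave the one with zero-point energy to within 0.9 kcal/mol in at least four cases in five: the margin to keep. Here: 43.0 kcal/mol with the median correction, 41.8 kcal/mol by the calculation: 1.2 kcal/mol apart, outside the margin.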